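So, here is the step on the board, with the reacting atoms labelled: `C/[CH:1]=[C:3](/N)[NH:4][C:6](N)(O)[NH2:7]>>C[C@H:1](/[C:3](N)=[NH+:4]\[C-:6](N)O)[NH2:7]`.

The forecaster pictured the lone pair of N4 pushing toward C3, so that N4 would become an iminium nitrogen. It reasoned that C1 would be the nucleophilic end of the enamine, and that this end would capture the departing N7. The forecaster argued that the awkward part would be C6. It expected C6 to be left as a carbanion, and it judged that the amino and hydroxy groups there would accommodate negative charge poorly. The forecaster concluded that the product would be a charge-separated species with poor stabilization, and that it should lie high above the reactant. It inferred that the transition state should therefore resemble the product and be late. For the geometry, the forecaster reasoned that C6-N7 should be largely broken before the new bond finishes forming, and that N7-C1 should already be inside the range of a partly formed carbon-nitrogen bond. It thought that a nitrogen shift with no good acceptor for negative charge on the departing carbon would have no low-energy concerted route. With a product that high as well, the barrier would have to be a heavy one.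

Before any numbers, let us read the board once more. In the reactant, C6 carries four heteroatoms: N4, N7, a second amino group and a hydroxy group. C1 carries the methyl group and is doubly bonded to C3, which holds an amino group and N4. In this step N7-C1 forms and C6-N7 breaks, while C3-C1 drops to a single bond. The drawn product has a positive formal charge on N4 and a negative one on C6.

Now to the computed path. The calculation locates a transition state with a single imaginary frequency of 384i cm-1. We take the breaking bond C6-N7 to begin with. The path opens with C6-N7 at 1.43 Å at the reactant end of the path. The optimised structure has C6-N7 at 1.66 Å at the transition state. The forecast of 2.10 Å for C6-N7 came out 0.44 Å too long.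

Now the new bond. It ends up as N7-C1 at 1.47 Å at the product end of the path. Along the path we find N7-C1 at 1.60 Å at the transition state. The forecast of 2.00 Å for N7-C1 came out 0.40 Å too long. Side by side, C6-N7 at the transition state, 1.66 Å, is longer than N7-C1, 1.60 Å.

Next comes the bonding itself. Bond orders are Wiberg bond orders in the IAO basis and charges are IAO charges, at B3LYP-D3(BJ)/def2-SVP. The calculation gives N7-C1 with a bond order of 0.78 at the transition state and C6-N7 with a bond order of 0.68. Alongside these stand C6-N4 with a bond order of 1.14 and C3-C1 with a bond order of 1.11. N7-C1 has made 78% of its change in bond order, and C6-N7 has made 34% of its change in bond order. The two forming and breaking bonds have made 56% of their change in bond order on average. The blind forecast that the transition state would be late does not hold: the transition state is central. At the transition state, N7-C1 is further along than C6-N7. The forecaster's guess that C6-N7 would be largely broken first does not hold. In the motion of the saddle point itself, of the stretching of the two forming and breaking bonds in the imaginary mode, N7-C1 makes up 52%. Along the path the bonds change in one stage.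

Let us also look at the two atoms that meet, N7 and C1. We start from a charge of -0.55 e on N7 at the reactant end of the path and a charge of -0.25 e on C1. The saddle region carries a charge of -0.32 e on N7 at the transition state and a charge of -0.01 e on C1.

Now the energies. Barriers are counted from the minimum at the reactant end of the path; unless something else is named they are given in electronic energy, in the gas phase, at ωB97M-V/def2-TZVP//B3LYP-D3(BJ)/def2-SVP. The two ends of the path are separated by a 47.5 kcal/mol reaction energy in electronic energy between the minima at the two ends of the path at ωB97M-V/def2-TZVP//B3LYP-D3(BJ)/def2-SVP in the gas phase. The climb comes out as a barrier of 74.8 kcal/mol in electronic energy above the minimum at the reactant end of the path at ωB97M-V/def2-TZVP//B3LYP-D3(BJ)/def2-SVP in the gas phase. The blind forecast of 50.0 kcal/mol for the barrier in electronic energy above the minimum at the reactant end of the path at ωB97M-V/def2-TZVP//B3LYP-D3(BJ)/def2-SVP in the gas phase came out 24.8 kcal/mol too low.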